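Study notes on one step, drawn as `COC(=O)[C:1]#[N+:6][N-:8]C.FC(F)(F)C[C:3]#[CH:9]>>COC(=O)[c:1]1[n:6][n:8](C)[cH:9][c:3]1CC(F)(F)F`.

The forecaster reasoned from the ester group on C1: it should lower the acceptor orbital of the molecule that bears C1, N6 and N8. The trifluoroethyl group on C3 should slightly lower the donor orbital of the other molecule. The forecaster concluded that the electronic match would be only moderate. It also expected some cost in the barrier from joining the two substituted atoms, C1 and C3. The forecaster concluded that this cost would put the barrier modestly above that of a plain case of the same kind, counted from the prereactive complex.

For the look of the transition state, the forecaster reasoned that building the new ring would make the step strongly exothermic, so the transition state should be early. Both forming bonds should then be long at that point. The forecaster reasoned that C1-C3 should be the shorter of the two, since the carbon terminus was thought to bond more readily. The joining of two substituted atoms should keep C1-C3 from being very short. N8-C9 should stay the longer one.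

Now the structures themselves, and then the numbers.

The step drawn here, read from left to right, is a 1,3-dipolar cycloaddition of a nitrile imine to an alkyne.

Partner A is `C[N-:8][N+:6]#[C:1]C(=O)OC`, which bears C1, N6 and N8, and partner B is `[CH:9]#[C:3]CC(F)(F)F`, which bears C3 and C9. As drawn, C1 is triply bonded to N6, and N6 is bonded to N8. N6 bears the positive formal charge and N8 the negative one. C1 carries the ester group and N8 a methyl group. C3 carries the trifluoroethyl group and C9 a hydrogen, and the triple bond runs between those two carbons. Two bonds form, C1-C3 and N8-C9. The ring of the product runs through C1, N6, N8, C9 and C3.

Orbitals of the separate molecules come next. The frontier levels begin with the HOMO of partner A at -6.5 eV at B3LYP-D3(BJ)/def2-SVP and the LUMO of partner A at -1.3 eV at B3LYP-D3(BJ)/def2-SVP. Beside them stand the HOMO of partner B at -7.9 eV at B3LYP-D3(BJ)/def2-SVP and the LUMO of partner B at 0.5 eV at B3LYP-D3(BJ)/def2-SVP. The gap from the HOMO of partner B to the LUMO of partner A at B3LYP-D3(BJ)/def2-SVP, 6.6 eV, is smaller than the gap from the HOMO of partner A to the LUMO of partner B at B3LYP-D3(BJ)/def2-SVP, 7.0 eV.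

On to the energies. What follows is electronic energy at ωB97M-V/def2-TZVP on geometries from B3LYP-D3(BJ)/def2-SVP in the gas phase, with each barrier counted from the complex of the two partners, wherever nothing else is named. How high is the step? The calculation gives a barrier of 14.0 kcal/mol in electronic energy above the complex of the two partners at ωB97M-V/def2-TZVP//B3LYP-D3(BJ)/def2-SVP in the gas phase. The blind forecast of 15.0 kcal/mol for the barrier in electronic energy above the complex of the two partners at ωB97M-V/def2-TZVP//B3LYP-D3(BJ)/def2-SVP in the gas phase came out 1.0 kcal/mol too high, which counts as a hit.

Next, the geometry of the saddle point. The optimised structure has C1-C3 at 2.35 Å at the transition state. The forecast of 2.30 Å for C1-C3 came out 0.05 Å too short, which counts as a hit.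

The other forming bond comes in at N8-C9 at 2.42 Å. The forecast of 2.50 Å for N8-C9 came out 0.08 Å too long, which counts as a hit.

Where do these two bonds end up? The product has C1-C3 at 1.43 Å at the product end of the path and N8-C9 at 1.36 Å. Between the two ends of the path stands a reaction energy of -110.9 kcal/mol in electronic energy between the minima at the two ends of the path at ωB97M-V/def2-TZVP//B3LYP-D3(BJ)/def2-SVP in the gas phase. Along the path the bonds change in one stage.

Last question: how far has the electronic structure moved at the saddle point? Charges are IAO charges and bond orders are Wiberg bond orders in the IAO basis, at B3LYP-D3(BJ)/def2-SVP. The forming bonds carry a bond order of 0.21 for C1-C3 at the transition state and a bond order of 0.18 for N8-C9. The bonds inside the two molecules stand at a bond order of 1.55 for N6-N8, a bond order of 1.98 for C1-N6 and a bond order of 2.65 for C3-C9. Between the molecules, partner A has given up 0.03 e of charge at the transition state, and partner B has taken up 0.03 e of charge at the transition state.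

Now the progress of the forming bonds. C1-C3 stands at 16% of its change in bond order at the transition state, and N8-C9 stands at 14% of its change in bond order. On average the two forming bonds stand at 15% of their change in bond order. The blind forecast that the transition state would be early holds: this is an early transition state.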